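I start with what is drawn. The reaction is `c1ccc([CH:1]=[N+:4]=[N-:6])cc1.C[C:3]#[C:9]CO>>C[C:3]1=[C:9](CO)[N:6]=[N:4][C@H:1]1c1ccccc1`. The phenyl ring sits on C1, the carbon end of the diazo unit. A methyl group sits on C3, and a hydroxymethyl group sits on C9. In this step C1-C3 forms, and N6-C9 forms at the other end. C1-N4 is drawn double on the left and single in the ring. C3-C9 is drawn triple on the left and double in the ring. Five atoms end up in that ring: C1, C3, C9, N6 and N4. The partner in the other member is `[CH2:1]=[N+:4]=[N-:6]`, with hydrogen on C1 in place of the ring. The alkyne stays the same. The one change stands directly on an atom that gains a bond.

Before any number, I set down what a forecaster expected from these structures. The forecaster reasoned that conjugation with the ring would stabilise the diazo compound at the start. It expected that stabilisation to be lost as the diazo unit bends on the way to the transition state. It reasoned that the ring would also have to rotate out of conjugation. The forecaster thought the ring would make the diazo compound a better donor as well. The forecaster judged that the losses would outweigh that gain. The forecaster expected the hydrogen member to have the lower barrier. The forecaster guessed a size for the gap as well.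

Unless the sentence names something else, read every energy as electronic energy at ωB97M-V/def2-TZVP on geometries from B3LYP-D3(BJ)/def2-SVP in the gas phase and every barrier as measured from the separated molecules. The blind forecast that the hydrogen member would have the lower barrier does not hold: the barrier in electronic energy above the separated molecules at ωB97M-V/def2-TZVP//B3LYP-D3(BJ)/def2-SVP in the gas phase for the phenyl member, 16.4 kcal/mol, is lower than that for the hydrogen member, 17.8 kcal/mol. On the size of the gap, the blind forecast of 3.0 kcal/mol for the gap by which the hydrogen member would lie below the other, both barriers taken in electronic energy above the separated molecules at ωB97M-V/def2-TZVP//B3LYP-D3(BJ)/def2-SVP in the gas phase, came out 4.4 kcal/mol too large. In the calculation, the barrier in electronic energy above the separated molecules at ωB97M-V/def2-TZVP//B3LYP-D3(BJ)/def2-SVP in the gas phase of the phenyl member lies 1.4 kcal/mol below that of the hydrogen member.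

Now I go to the transition states and read the computed distances. I take C1-C3, the bond at the carbon that carries the change. C1-C3 at the transition state of the hydrogen member, 2.21 Å, is shorter than that bond at the transition state of the phenyl member, 2.25 Å. Then I take N6-C9, the bond at the other end of the diazo unit. N6-C9 at the transition state of the hydrogen member, 2.41 Å, is longer than that bond at the transition state of the phenyl member, 2.29 Å.

How far have the two forming bonds come? Bond orders are Wiberg bond orders in the IAO basis, at B3LYP-D3(BJ)/def2-SVP. The mean share of their change in bond order that the two forming bonds have made at the transition state of the hydrogen member, 26%, and that at the transition state of the phenyl member, 27%, are about the same. My next question is where each saddle point sits on the path. The transition state is early in both members.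

How evenly do the two bonds change? The synchronicity at the transition state of the phenyl member, 0.90, is larger than that at the transition state of the hydrogen member, 0.81.

Where does the step end? The reaction energy in electronic energy between the separate, relaxed molecules of the two sides at ωB97M-V/def2-TZVP//B3LYP-D3(BJ)/def2-SVP in the gas phase for the hydrogen member, -57.4 kcal/mol, is lower than that for the phenyl member, -54.5 kcal/mol.

Does the barrier go along with a bond distance at the transition state here?

In this pair the lower barrier in electronic energy above the separated molecules at ωB97M-V/def2-TZVP//B3LYP-D3(BJ)/def2-SVP in the gas phase goes with the shorter N6-C9 distance at the transition state.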